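Look at the two structures as drawn, `O=[C:9]1[CH2:1][C@H:2](c2ccc(Br)cc2)[O:8]1` and `N#Cc1ccc([C@@H:2]2[CH2:1][C:9](=O)[O:8]2)cc1`, and leave energies aside for a moment. Each has a four-membered ring made of C1, C2, O8 and C9. C9 is the carbonyl carbon, C1 is a methylene, and C2 carries a hydrogen and a para-substituted phenyl group. What has been changed? Only the group at the para position of that phenyl ring: bromine in the 4-bromophenyl member, a cyano group in the 4-cyanophenyl member. Where does it sit relative to the reacting atoms? It sits further off. It stands on no atom that gains or loses a bond, and the phenyl ring lies between it and C2. Which bonds must go? C1-C9 breaks and C2-O8 breaks in the same step. Carbon dioxide leaves with C9 and O8, and a styrene remains with C1 and C2.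

What did a forecaster make of this, with the structures in front of it? The forecaster reasoned that the breaking bonds would leave partial positive charge on C2, a benzylic position. It expected groups that pull electron density out of the ring to raise the barrier. It judged that the cyano group would destabilise the charge at C2. It thought bromine would have a small net effect there. It concluded that the 4-bromophenyl member should have the lower barrier. It also guessed how wide the gap would be.

Unless something else is named, an energy here is an electronic energy at ωB97M-V/def2-TZVP on geometries from B3LYP-D3(BJ)/def2-SVP in the gas phase, and a barrier is counted from the reactant at its lowest located minimum. On the order of the two members, the blind forecast that the 4-bromophenyl member would have the lower barrier holds: the barrier in electronic energy above the reactant at its lowest located minimum at ωB97M-V/def2-TZVP//B3LYP-D3(BJ)/def2-SVP in the gas phase for the 4-cyanophenyl member, 41.2 kcal/mol, is higher than that for the 4-bromophenyl member, 39.2 kcal/mol. The blind forecast of 1.5 kcal/mol for the gap by which the 4-bromophenyl member would lie below the other, both barriers taken in electronic energy above the reactant at its lowest located minimum at ωB97M-V/def2-TZVP//B3LYP-D3(BJ)/def2-SVP in the gas phase, came out 0.5 kcal/mol too small, which counts as a hit.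

What does the para group do to the barrier, then? The barrier in electronic energy above the reactant at its lowest located minimum at ωB97M-V/def2-TZVP//B3LYP-D3(BJ)/def2-SVP in the gas phase of the 4-cyanophenyl member lies 2.0 kcal/mol above that of the 4-bromophenyl member.

Now step inside each transition state. The bond orders are of Wiberg's kind, in the IAO basis, at B3LYP-D3(BJ)/def2-SVP. Which bond do you ask about first? The para group reaches the reacting atoms through the phenyl ring at C2. That carbon holds O8, and the pair to look at is C2-O8 set against C1-C9. At the transition state of the 4-bromophenyl member, C1-C9 is less advanced than C2-O8. Now the same two bonds in the other member: at the transition state of the 4-cyanophenyl member, C2-O8 is further along than C1-C9.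

How much of each bond's change has been made, and how evenly? The two members are about the same in the mean share of their change in bond order that the two breaking bonds have made, the share of its change in bond order that C1-C9 has made, the share of its change in bond order that C2-O8 has made and the synchronicity, all at the transition state. And where on the path does the saddle point stand? The transition state is central in both members.

Where does the step end? Each member releases carbon dioxide and leaves its styrene. For the energy of the whole step, the reaction energy in electronic energy between the separate, relaxed molecules of the two sides at ωB97M-V/def2-TZVP//B3LYP-D3(BJ)/def2-SVP in the gas phase for the 4-bromophenyl member, -10.0 kcal/mol, and that for the 4-cyanophenyl member, -10.5 kcal/mol, are about the same.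

How far does the effect hang on the level? See for yourself: the barrier in electronic energy above the reactant at its lowest located minimum at B3LYP-D3(BJ)/def2-SVP in the gas phase for the 4-bromophenyl member, 32.0 kcal/mol, is lower than that for the 4-cyanophenyl member, 34.0 kcal/mol.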